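In `CC[N+:3](=[CH2:9])[O-:6].c1cc([C:8]#[CH:7])co1>>CC[N:3]1[CH2:9][CH:7]=[C:8](c2ccoc2)[O:6]1` I have to make two bonds, C9-C7 and O6-C8. Which atom meets which? I read the ends. On the left molecule C9 is the methylene end, bonded to N3. N3 carries the ethyl group and the formal positive charge, and O6 carries the formal negative charge. On the other molecule C7 is the terminal carbon and C8 carries the furan ring. So C9 joins C7, O6 joins C8, and a new ring closes through N3. C9-N3 drops to a single bond. C7-C8 is drawn triple on the left side and double on the right.

The step drawn here, read from left to right, is a 1,3-dipolar cycloaddition of a nitrone to an alkyne.

At the saddle point the reacting atoms form a ring of five atoms. I take the structures as they were found at B3LYP-D3(BJ)/def2-SVP in gas phase: the saddle point and the minima on both sides were optimised there. Every other level is a single point on those geometries. I have three questions now. How high is the barrier at the geometry's own level? What do the other levels give? How far does each stand from the geometry's own level?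

Unless the sentence names something else, read every energy as electronic energy at B3LYP-D3(BJ)/def2-SVP in the gas phase and every barrier as measured from the separated molecules. I start at the geometry's own level, where the calculation finds a barrier of 6.2 kcal/mol at B3LYP-D3(BJ)/def2-SVP in the gas phase, in electronic energy, above the separated molecules. I stay with the same basis set for the next level. There I write down a barrier of 13.3 kcal/mol at B3LYP/def2-SVP//B3LYP-D3(BJ)/def2-SVP in the gas phase, in electronic energy, above the separated molecules. Then I change both the functional and the basis set. The same structures now carry a barrier of 10.7 kcal/mol at M06-2X/6-311+G(d,p)//B3LYP-D3(BJ)/def2-SVP in the gas phase, in electronic energy, above the separated molecules.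

Now the other end of the path. What separates the molecules on the left from the product? At the geometry's own level I have a -51.2 kcal/mol reaction energy at B3LYP-D3(BJ)/def2-SVP in the gas phase, in electronic energy, between the separate, relaxed molecules of the two sides. The next level brings a -45.5 kcal/mol reaction energy at B3LYP/def2-SVP//B3LYP-D3(BJ)/def2-SVP in the gas phase, in electronic energy, between the separate, relaxed molecules of the two sides. The last one brings a -50.6 kcal/mol reaction energy at M06-2X/6-311+G(d,p)//B3LYP-D3(BJ)/def2-SVP in the gas phase, in electronic energy, between the separate, relaxed molecules of the two sides.

Back to the barrier, and to the third question. I take the dispersion term at once. At B3LYP-D3(BJ)/def2-SVP, in electronic energy, the D3(BJ) dispersion term lowers the barrier, counted from the separated molecules, by 7.1 kcal/mol. One level remains, and I commit it to the same reckoning. Going from B3LYP-D3(BJ)/def2-SVP to M06-2X/6-311+G(d,p)//B3LYP-D3(BJ)/def2-SVP, in electronic energy in the gas phase, raises the barrier, counted from the separated molecules, by 4.5 kcal/mol.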